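The bonds I have to make in `C=C[C:4]#[N+:2][O-:6].FC(F)(F)[C:9]#[C:1]C(F)(F)F>>C=C[c:4]1[n:2][o:6][c:1](C(F)(F)F)[c:9]1C(F)(F)F` are C4-C9 and O6-C1. Nothing is drawn as breaking outright. The two triple bonds, C4-N2 in the one partner and C9-C1 in the other, end up as bonds of a new ring. The step drawn here, read from left to right, is a 1,3-dipolar cycloaddition of a nitrile oxide to an alkyne.

Looking at the drawn product, the ring has five atoms: C4, N2, O6, C1 and C9. The vinyl group stays on C4, and C1 and C9 each keep their trifluoromethyl group. At the saddle point the reacting atoms form a ring of five atoms. That saddle point and the minima on both sides were optimised at B3LYP-D3(BJ)/def2-SVP, and the other levels are single points on those structures.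

As someone who has to decide how seriously to take a barrier, I have two plain questions. What does each of the other levels do to the barrier, and by how much? And what barrier does each level then give? The setting, unless another is named: electronic energy, B3LYP-D3(BJ)/def2-SVP, the gas phase, with a barrier measured from the complex of the two partners.

The dispersion term is the place to begin: at B3LYP-D3(BJ)/def2-SVP, in electronic energy, the D3(BJ) dispersion term lowers the barrier, counted from the complex of the two partners, by 2.1 kcal/mol. Three of the other levels share a functional and differ in basis set, and I take them one basis set after another. Set against B3LYP-D3(BJ)/def2-SVP, ωB97X-D/def2-SVP//B3LYP-D3(BJ)/def2-SVP raises the barrier, counted from the complex of the two partners, by 2.1 kcal/mol; both barriers are in electronic energy in the gas phase. For the next basis set, set against B3LYP-D3(BJ)/def2-SVP, ωB97X-D/6-311+G(d,p)//B3LYP-D3(BJ)/def2-SVP raises the barrier, counted from the complex of the two partners, by 2.6 kcal/mol; both barriers are in electronic energy in the gas phase. For the third, set against B3LYP-D3(BJ)/def2-SVP, ωB97X-D/def2-TZVP//B3LYP-D3(BJ)/def2-SVP raises the barrier, counted from the complex of the two partners, by 3.5 kcal/mol; both barriers are in electronic energy in the gas phase. One level remains, with a different functional: set against B3LYP-D3(BJ)/def2-SVP, M06-2X/def2-TZVP//B3LYP-D3(BJ)/def2-SVP raises the barrier, counted from the complex of the two partners, by 4.2 kcal/mol; both barriers are in electronic energy in the gas phase.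

Now the barriers themselves, level by level in the same order. The geometry's own level has a barrier of 12.3 kcal/mol at B3LYP-D3(BJ)/def2-SVP in the gas phase, in electronic energy, above the complex of the two partners. The level that leaves out the dispersion term gives a barrier of 14.4 kcal/mol at B3LYP/def2-SVP//B3LYP-D3(BJ)/def2-SVP in the gas phase, in electronic energy, above the complex of the two partners. The trio sharing a functional opens with a barrier of 14.4 kcal/mol at ωB97X-D/def2-SVP//B3LYP-D3(BJ)/def2-SVP in the gas phase, in electronic energy, above the complex of the two partners. Its second member has a barrier of 14.9 kcal/mol at ωB97X-D/6-311+G(d,p)//B3LYP-D3(BJ)/def2-SVP in the gas phase, in electronic energy, above the complex of the two partners. Its third member has a barrier of 15.8 kcal/mol at ωB97X-D/def2-TZVP//B3LYP-D3(BJ)/def2-SVP in the gas phase, in electronic energy, above the complex of the two partners. The remaining level comes out with a barrier of 16.5 kcal/mol at M06-2X/def2-TZVP//B3LYP-D3(BJ)/def2-SVP in the gas phase, in electronic energy, above the complex of the two partners.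

What about the whole step, from the two partners to the finished ring? The geometry's own level has a -77.6 kcal/mol reaction energy at B3LYP-D3(BJ)/def2-SVP in the gas phase, in electronic energy, between the minima at the two ends of the path. The level that leaves out the dispersion term gives a -75.0 kcal/mol reaction energy at B3LYP/def2-SVP//B3LYP-D3(BJ)/def2-SVP in the gas phase, in electronic energy, between the minima at the two ends of the path. The trio opens with a -85.3 kcal/mol reaction energy at ωB97X-D/def2-SVP//B3LYP-D3(BJ)/def2-SVP in the gas phase, in electronic energy, between the minima at the two ends of the path. Its second member has a -81.1 kcal/mol reaction energy at ωB97X-D/6-311+G(d,p)//B3LYP-D3(BJ)/def2-SVP in the gas phase, in electronic energy, between the minima at the two ends of the path. Its third member has a -81.0 kcal/mol reaction energy at ωB97X-D/def2-TZVP//B3LYP-D3(BJ)/def2-SVP in the gas phase, in electronic energy, between the minima at the two ends of the path. The remaining level comes out with a -79.3 kcal/mol reaction energy at M06-2X/def2-TZVP//B3LYP-D3(BJ)/def2-SVP in the gas phase, in electronic energy, between the minima at the two ends of the path.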